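`C[O:5][CH2:9][C@@H:8](C)CO`

The bonds that change meet in a ring of three atoms at the saddle point: C9, C8 and the hydrogen H9. The labelled reaction is `C[O:5][CH2:9][C@@H:8](C)CO>>C[O+:5]=[CH-:9].C[CH2:8]CO`. In the reactant `C[O:5][CH2:9][C@@H:8](C)CO`, C9 is a methylene carbon that stands between the ether oxygen O5 and the carbon C8, and H9 is one of its two hydrogens. C8 carries a methyl group, a hydroxymethyl group and one hydrogen of its own.

Read from the drawn structures, the step is a shift of H9 from one carbon to its neighbour, with loss of the link between the two. The bond C9-H9 breaks, the bond C8-H9 forms, and the bond C9-C8 breaks, all in the same step. The molecule therefore falls into two fragments. One is `C[CH2:8]CO`, in which C8 has become a methylene carbon that holds the former H9. The other is `[CH-:9]=[O+:5]C`, where C9 keeps a single hydrogen and is drawn with a negative formal charge beside a positive one on O5. In that drawing O5-C9 rises to a double bond.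

The saddle point and the minima on both sides of it were optimised once, and every other treatment is a single point on those structures. As to conventions, the level is B3LYP-D3(BJ)/def2-SVP in the gas phase and the energies are given in electronic energy, unless something else is named; a barrier is counted from the minimum at the reactant end of the path.

Three questions are open for this case. How high is the barrier when the same structures are evaluated in other ways? What does the reaction energy come to in each treatment? By how much does the barrier move against the value at the geometry's own level?

On the barriers, the calculation gives a direct statement: with the saddle point and the minima on both sides kept as optimised at B3LYP-D3(BJ)/def2-SVP, the barrier in electronic energy above the minimum at the reactant end of the path in the gas phase comes to 82.8 kcal/mol at B3LYP/def2-SVP, 88.6 kcal/mol at M06-2X/def2-TZVP, 88.2 kcal/mol at ωB97M-V/def2-TZVP and 83.1 kcal/mol at B3LYP-D3(BJ)/def2-SVP.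

The reaction energies are taken next, in the same sequence of treatments. For the fragmentation the calculation gives a reaction energy of 68.7 kcal/mol in electronic energy between the minima at the two ends of the path at B3LYP-D3(BJ)/def2-SVP in the gas phase. The related single point gives a reaction energy of 65.7 kcal/mol in electronic energy between the minima at the two ends of the path at B3LYP/def2-SVP//B3LYP-D3(BJ)/def2-SVP in the gas phase. A further single point yields a reaction energy of 69.0 kcal/mol in electronic energy between the minima at the two ends of the path at M06-2X/def2-TZVP//B3LYP-D3(BJ)/def2-SVP in the gas phase. The remaining one yields a reaction energy of 66.7 kcal/mol in electronic energy between the minima at the two ends of the path at ωB97M-V/def2-TZVP//B3LYP-D3(BJ)/def2-SVP in the gas phase.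

What remains is the movement of the barrier, which applies to these treatments of this saddle point and to nothing beyond them. According to the calculation, going from B3LYP-D3(BJ)/def2-SVP to B3LYP/def2-SVP//B3LYP-D3(BJ)/def2-SVP, in electronic energy in the gas phase, moves the barrier, counted from the minimum at the reactant end of the path, by 0.3 kcal/mol, which counts as about the same. For the next treatment, going from B3LYP-D3(BJ)/def2-SVP to M06-2X/def2-TZVP//B3LYP-D3(BJ)/def2-SVP, in electronic energy in the gas phase, raises the barrier, counted from the minimum at the reactant end of the path, by 5.6 kcal/mol. For the final treatment, going from B3LYP-D3(BJ)/def2-SVP to ωB97M-V/def2-TZVP//B3LYP-D3(BJ)/def2-SVP, in electronic energy in the gas phase, raises the barrier, counted from the minimum at the reactant end of the path, by 5.1 kcal/mol.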